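Question: how does this step run from its reactant end to its product end, and where along the way does its transition state stand?

Answer: at the reactant end of the path, with every bond still as drawn, the two partners are `C1CC1[NH2+:9][BH3-:1]` and `C[C@H](Cl)[CH:7]=[O:4]`. The step as drawn is `C1CC1[NH2+:9][BH3-:1].C[C@H](Cl)[CH:7]=[O:4]>>C1CC1[NH:9][BH2:1].C[C@H](Cl)[CH2:7][OH:4]`. As drawn, from left to right, this step is a transfer of two hydrogens from an amine borane to a carbonyl group.

N9 carries the three-membered carbon ring, H9, one other hydrogen and its bond to B1, and it bears the formal positive charge. B1 carries H1 and two other hydrogens, and it bears the formal negative charge. In the other partner, C7 is double-bonded to O4 and joined to the carbon that carries the chlorine and the methyl group.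

Two bonds break, H9-N9 and B1-H1. Two bonds form, H9-O4 and H1-C7. So H9 passes from N9 to O4, and H1 passes from B1 to C7. On the drawing, C7-O4 drops to a single bond. The three-membered ring and the carbon-chlorine bond stand alike on both sides of the drawing. What stays open is how high the transition state stands, and how far each of the four bonds has come there.

Unless something else is named, an energy here is an electronic energy at B3LYP-D3(BJ)/def2-SVP in the gas phase and a barrier is counted from the complex of the two partners. The bond orders are of Wiberg's kind, in the IAO basis.

On the path, the atoms to watch are H9 and H1: at 25% of the stretch of the path in which the bonds change, the electronic energy at B3LYP-D3(BJ)/def2-SVP in the gas phase is 3.9 kcal/mol above the complex of the two partners, with H9-O4 at 1.64 Å (bond order 0.12), H1-C7 at 1.71 Å (0.18), H9-N9 at 1.05 Å (0.77), B1-H1 at 1.26 Å (0.77).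

Where does the transition state lie? 43% of the stretch of the path in which the bonds change lies before the transition state. The calculation gives the transition state a 5.3 kcal/mol barrier in electronic energy above the complex of the two partners at B3LYP-D3(BJ)/def2-SVP in the gas phase. Beside it stands a 9.3 kcal/mol barrier in electronic energy above the complex of the two partners at ωB97M-V/def2-TZVP//B3LYP-D3(BJ)/def2-SVP in the gas phase.

How far have the four bonds changed at that transition state? At the transition state the four forming and breaking bonds stand, on average, at 34% of their change in bond order; under 40% counts as early and over 60% as late, so it is early; the per cent of the stretch measures something else, the place on the way.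

How do the bonds at H1 stand against those at H9 at that point? At the transition state, H9-N9 is less advanced than B1-H1, and H1-C7 is further along than H9-O4 at the transition state.

And how do the two bonds at H1 stand against each other? B1-H1 and H1-C7 are about equally far along at the transition state.

Do the two bonds at H9 change together or one after the other? Along the path H9-O4 and H9-N9 change together. In figures, H9-O4 is half changed at 53% of the stretch of the path in which the bonds change, and H9-N9 is half changed at 53% of that stretch. For the bonds at H1, H1-C7 is half changed at 47% of that stretch, and B1-H1 is half changed at 46% of that stretch. Along the path the bonds change in one stage.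

Then the atoms to look at are O4 and C7: at 75% of the stretch of the path in which the bonds change, the electronic energy at B3LYP-D3(BJ)/def2-SVP in the gas phase is 10.3 kcal/mol below the complex of the two partners, with H9-O4 at 0.99 Å (bond order 0.74), H1-C7 at 1.12 Å (0.82), H9-N9 at 1.67 Å (0.14), B1-H1 at 1.72 Å (0.12).

From that point, the path goes on beyond the point at 75% of that stretch: the energy there is still 10.1 kcal/mol above the minimum at the product end of the path. The step has a -20.4 kcal/mol reaction energy in electronic energy between the minima at the two ends of the path at B3LYP-D3(BJ)/def2-SVP in the gas phase.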